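`C[C:8]#[N+:7][C-:1](c1ccccc1F)[CH:5]=[CH2:3]`

Which bonds change in this step, and how far and which way is its barrier corrected, with what margin for a further step of the class? Carbon C1 of the reactant `C[C:8]#[N+:7][C-:1](c1ccccc1F)[CH:5]=[CH2:3]` carries the formal negative charge and two substituents: an ortho-fluorophenyl ring and a vinyl group, whose inner carbon is C5 and whose methylene end is C3. The third neighbour of C1 is N7, which bears the formal positive charge and is triple-bonded to C8, and C8 carries a methyl group. The product is `C[C:8]1=[N:7][C:1](c2ccccc2F)=[CH:5][CH2:3]1`. The step drawn here, read from left to right, is a 1,5-electrocyclisation of a C-vinyl nitrile ylide. The five atoms C8, N7, C1, C5 and C3 form a chain with C8 and C3 at its ends, and these two carbons join: C8-C3 is the new bond. The triple bond C8-N7 drops to a double bond. C5-C3 drops to a single bond, and C1-C5 rises to a double bond. The product is a neutral five-membered ring, in which C3 is a methylene carbon bonded to C8. One level throughout, B3LYP-D3(BJ)/def2-SVP, gas phase, geometries and harmonic frequencies included; in this class one molecule passes through the saddle point; each barrier is taken from the reactant at its lowest located minimum. The energy that vibrations keep at absolute zero, the zero-point energy, differs between starting point and saddle point: that difference is added to the electronic barrier. The electronic barrier of this step, 10.5 kcal/mol, becomes 10.1 kcal/mol with zero-point energy: the correction amounts to -0.4 kcal/mol. Over 73 counted steps of the class: a median correction of -0.5 kcal/mol, -0.6 kcal/mol to -0.3 kcal/mol for four in five; this step's correction lies inside that range. With 0.5 kcal/mol taken off, the electronic barrier met the barrier with zero-point energy within 0.2 kcal/mol in at least four of five counted steps; the same serves for a further step of the class. 10.5 kcal/mol less 0.5 kcal/mol leaves 10.0 kcal/mol; computed: 10.1 kcal/mol; the gap, 0.1 kcal/mol, lies inside the margin.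

How often such an estimate holds was counted on some computed cases of the class; for further cases it may hold less often.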